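`C[S:7]C.CC[C@@H:3](C)[F:1]`

Study notes on this step, structures first. S7 is neutral as drawn and carries two methyl groups. C3 is a stereocentre and carries F1, a hydrogen, a methyl group and an ethyl group. The reaction as drawn is `C[S:7]C.CC[C@@H:3](C)[F:1]>>CC[C@H:3](C)[S+:7](C)C.[F-:1]`. As drawn, from left to right, this step is a bimolecular alkylation of a sulfide by an alkyl halide to a sulfonium salt. On the right, S7 bears a formal positive charge and three carbon groups, and F1 stands alone as an anion. S7-C3 forms and C3-F1 breaks in the same step.

From these structures one would expect fluoride to be a poor leaving group and the neutral sulfide to be a weak nucleophile. The forecaster reasoned that a carbon with a methyl and an ethyl group would add to the difficulty. The forecaster judged that these three things should set the barrier. It reasoned that two neutral partners going to a cation and an anion should make the step uphill in electronic energy. That would push the transition state toward the product side, so the forecaster concluded that it would be late. Because the carbon-fluorine bond should be reluctant to stretch, the forecaster expected S7-C3 to change before C3-F1. The forecaster reasoned that the sulfur-carbon bond should form over a greater distance. The fluoride would then loosen mainly after the saddle. The forecaster expected a single saddle and no intermediate, so the path should run in one stage.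

Next, the path itself, taken from the reactant end toward the product end. Unless something else is named, an energy here is an electronic energy at B3LYP-D3(BJ)/ma-def2-SVP (with p functions on hydrogen) in a conductor-like polarizable continuum model of acetonitrile, and a barrier is counted from the complex of the two partners; the geometries were optimised in that medium too. By bond order is meant the Wiberg bond order in the IAO basis. The atoms to watch are S7, C3 and F1, and in the calculation at 2% of the stretch of the path in which the bonds change the electronic energy at B3LYP-D3(BJ)/ma-def2-SVP (with p functions on hydrogen) in a conductor-like polarizable continuum model of acetonitrile is 10.8 kcal/mol above the complex of the two partners, with S7-C3 at 2.98 Å (bond order 0.03), C3-F1 at 1.55 Å (0.74).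

Do the two bonds change together or one after the other? The blind forecast that S7-C3 would change before C3-F1 along the path does not hold: along the path C3-F1 changes before S7-C3. C3-F1 is half changed at 34% of the stretch of the path in which the bonds change, and S7-C3 is half changed at 60% of that stretch.

Where does the transition state lie? The transition state lies at 54% of that stretch. C3-F1 is further along than S7-C3 at the transition state. As for its position, the blind forecast that the transition state would be late does not hold: judged by how far the bond changes have come at the transition state, 59% on average (under 40% early, over 60% late), the transition state is central; the per cent of the stretch says where it lies on the way, which is another measure. Around C3, at 54% of the stretch of the path in which the bonds change the electronic energy at B3LYP-D3(BJ)/ma-def2-SVP (with p functions on hydrogen) in a conductor-like polarizable continuum model of acetonitrile is 31.5 kcal/mol above the complex of the two partners, with S7-C3 at 2.51 Å (bond order 0.39), C3-F1 at 2.19 Å (0.21). At 54% of that stretch the path is not yet at its end: the energy there lies 20.3 kcal/mol above the minimum at the product end of the path. The calculation gives a reaction energy in electronic energy between the minima at the two ends of the path at B3LYP-D3(BJ)/ma-def2-SVP (with p functions on hydrogen) in a conductor-like polarizable continuum model of acetonitrile that comes to 11.2 kcal/mol.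

How high is the barrier? One figure is a barrier in electronic energy above the complex of the two partners at ωB97M-V/def2-TZVP//B3LYP-D3(BJ)/ma-def2-SVP (with p functions on hydrogen) in a conductor-like polarizable continuum model of acetonitrile that comes to 40.5 kcal/mol. The path's own figure is a barrier in electronic energy above the complex of the two partners at B3LYP-D3(BJ)/ma-def2-SVP (with p functions on hydrogen) in a conductor-like polarizable continuum model of acetonitrile that comes to 31.5 kcal/mol. The blind forecast of 33.0 kcal/mol for the barrier in electronic energy above the complex of the two partners at B3LYP-D3(BJ)/ma-def2-SVP (with p functions on hydrogen) in a conductor-like polarizable continuum model of acetonitrile lies 1.5 kcal/mol over the calculated value and counts as a hit. On the shape, the blind forecast that the path would run in one stage holds: the path has a single stage.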